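Question: how does the migration that turns `C#CCC#N` into `[C-]#[N+]CC#C` run along its path, where does its transition state lie, and how high is the climb?

Read the structures as drawn. In `C#C[CH2:8][C:2]#[N:1]` the methylene carbon C8 carries two groups: a terminal alkyne on one side and the cyano group on the other, attached through the cyano carbon C2. C2 is triply bonded to N1, which has no other neighbour. In `C#C[CH2:8][N+:1]#[C-:2]` the same methylene carbon is attached to N1, which now bears a formal positive charge, while C2 is terminal and bears a formal negative charge. Two bonds change. C8-C2 breaks. C8-N1 forms. The alkyne is drawn the same on both sides. The three reacting atoms C8, C2 and N1 make up a three-membered ring at the transition state.

What would one expect from this alone? The forecaster pictured C8 bridging both ends of the cyano group, with no reagent to help. It reasoned that the price would be the loss of the carbon-carbon single bond, only partly repaid by the incoming bond to nitrogen. The forecaster thought that the neighbouring alkyne could take up some of the character developing on C8, so that the cost should be eased somewhat. The forecaster judged the product to be the poorer isomer, and it reasoned that the transition state should therefore be late. On the same grounds the old bond was expected to change before the new one. The cyanide unit was thought to accept the migrating carbon at either end, so the forecaster expected a smooth slide in one stage with one saddle point.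

Now follow the path. Two conventions are needed: barriers are counted from the minimum at the reactant end of the path; unless something else is named they are given in electronic energy, in the gas phase, at B3LYP-D3(BJ)/def2-SVP, and the bond orders are of Wiberg's kind, in the IAO basis.

On the way up, look at how C8 stands between its two partners: 25% into the stretch of the path in which the bonds change, the electronic energy at B3LYP-D3(BJ)/def2-SVP in the gas phase stands at 57.3 kcal/mol above the minimum at the reactant end of the path; C8-N1 is 2.04 Å long (bond order 0.21), C8-C2 is 1.69 Å long (0.76).

Where does the top lie? The calculation finds that the transition state comes at 43% of the stretch of the path in which the bonds change. On its position, the blind forecast that the transition state would be late does not hold: judged by how far the bond changes have come, the transition state is central.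

The calculation gives for the height of that top a barrier of 63.0 kcal/mol in electronic energy above the minimum at the reactant end of the path at B3LYP-D3(BJ)/def2-SVP in the gas phase. A second level on the same geometry gives a barrier of 58.4 kcal/mol in electronic energy above the minimum at the reactant end of the path at ωB97M-V/def2-TZVP//B3LYP-D3(BJ)/def2-SVP in the gas phase. On the height, the blind forecast of 57.0 kcal/mol for the barrier in electronic energy above the minimum at the reactant end of the path at B3LYP-D3(BJ)/def2-SVP in the gas phase came out 6.0 kcal/mol too low.

Beyond the top, look again at the same two distances from C8 and at the energy that remains: 74% into the stretch of the path in which the bonds change, the electronic energy at B3LYP-D3(BJ)/def2-SVP in the gas phase stands at 52.3 kcal/mol above the minimum at the reactant end of the path; C8-N1 is 1.60 Å long (bond order 0.78), C8-C2 is 2.07 Å long (0.19).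

Do the two bonds change one after the other? For the new bond, C8-N1 reaches half of its change at 49% of the stretch of the path in which the bonds change; for the old one, C8-C2 reaches half of its change at 42% of that stretch. On the sequence, the blind forecast that C8-C2 would change before C8-N1 along the path has the numbers leaning in its favour: they put C8-C2 ahead, though not by enough on every measure for a firm call.

Finally, the shape of the whole path: the forecast that the path would run in one stage holds: the path runs in one stage.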